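`Clc1ccc([N:5]=[N+:2]=[N-:3])cc1.CCN(C)[C:6]#[N:1]`

The ring of atoms in which the bonds change takes N5, N2 and N3 from the azide and C6 and N1 from the cyano group, in the reaction as drawn: `Clc1ccc([N:5]=[N+:2]=[N-:3])cc1.CCN(C)[C:6]#[N:1]>>CCN(C)[c:6]1[n:5](-c2ccc(Cl)cc2)[n:2][n:3][n:1]1`. As drawn, from left to right, this step is a 1,3-dipolar cycloaddition of an organic azide to a cyano group. The left side holds two separate molecules. The azide `[N-:3]=[N+:2]=[N:5]c1ccc(Cl)cc1` has its three nitrogens in a chain, N5-N2-N3, attached to a benzene ring through N5. The second molecule, `CCN(C)[C:6]#[N:1]`, is a cyanamide, with C6 and N1 joined by a triple bond. The right side holds one molecule, the tetrazole `CCN(C)[c:6]1[n:1][n:3][n:2][n:5]1-c1ccc(Cl)cc1`, whose ring of five atoms runs from C6 through N5, N2, N3 and N1 and back to C6. Two bonds form. N5-C6 is new and joins the substituted nitrogen of the azide to the carbon of the cyano group. N3-N1 is new and joins the terminal nitrogen of the azide to the nitrogen of the cyano group. No drawn bond is gone. N5-N2, a double bond in the azide, drops to a single bond. C6-N1, a triple bond in the cyano group, becomes a bond of the new ring. The para-chlorophenyl group sits on N5, and the ethylmethylamino group sits on C6. In the tetrazole these two groups stand on neighbouring ring atoms, while N3 and N1 carry no group. The azide is drawn with a formal positive charge on N2 and a formal negative charge on N3, and the tetrazole is drawn with no formal charges. A single level serves throughout, B3LYP-D3(BJ)/def2-SVP in the gas phase, for geometries and harmonic frequencies too; throughout this class two molecules become one; both reaction energies are taken between the separate, relaxed molecules of the two sides, the reactant side's energy being taken off the product side's; 298.15 K, every species an ideal gas at 1 atm; the entropy term means minus the temperature times the entropy of the product side less that of the reactant side, so lost entropy shows as a plus. The electronic reaction energy of this step, -30.9 kcal/mol, becomes -13.2 kcal/mol in free energy: the correction amounts to +17.7 kcal/mol. One molecule is left where two moved and turned freely, their lost motion now vibration: the entropy term alone comes to +14.9 kcal/mol; zero-point energy and thermal enthalpy make up the other +2.8 kcal/mol of the correction. Whatever the class, over 30,148 computed steps in which two molecules become one, the largest with 28 non-hydrogen atoms, the correction has a median of +18.1 kcal/mol, and four in five lie between +16.0 kcal/mol and +19.8 kcal/mol; so the rule by the count of molecules reads, for a step of no known class: its electronic reaction energy plus 18.1 kcal/mol, with 2.1 kcal/mol as the margin. That count is mostly of cycloadditions, though, and a whole class of any kind can lie outside its margin, often at about 15 kcal/mol. Taken by itself, this class has 31 counted steps with a median correction of +17.5 kcal/mol, and +16.9 kcal/mol to +18.2 kcal/mol holds four in five; this step's own correction lies inside that range. On a further step of the class the estimate of the reaction energy in free energy is its electronic reaction energy plus 17.5 kcal/mol, with a margin of 0.7 kcal/mol, that range's farthest reach from its median, which covers at least four in five of the counted steps; such a margin covers the correction alone and says nothing of how accurate either reaction energy is. For this step the estimate by the count of molecules is -12.8 kcal/mol, the computed value -13.2 kcal/mol: 0.4 kcal/mol away, inside the count's margin of 2.1 kcal/mol. With the class's median instead, -30.9 kcal/mol plus 17.5 kcal/mol makes -13.4 kcal/mol, 0.2 kcal/mol away from the computed -13.2 kcal/mol, inside the class's margin of 0.7 kcal/mol; of the two the class's rule lands nearer.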